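Both reactions start from the same fluorinated diene, `C=C/C=C/F`, and differ only in the aldehyde. With the 2-chlorophenyl aldehyde `O=Cc1ccccc1Cl` the labelled reaction is `F/[CH:1]=[CH:3]/[CH:4]=[CH2:5].Clc1ccccc1[CH:2]=[O:6]>>F[C@@H:1]1[CH:3]=[CH:4][CH2:5][O:6][C@H:2]1c1ccccc1Cl`. C1 bears the fluorine and C5 is the methylene end of the diene, while C2 and O6 are the carbon and oxygen of the aldehyde carbonyl. The new bonds are C1-C2 and C5-O6; C1-C3, C4-C5 and C2-O6 each drop to a single bond, and C3-C4 rises to a double bond. The product `F[C@@H:1]1[CH:3]=[CH:4][CH2:5][O:6][C@H:2]1c1ccccc1Cl` is a six-membered ring containing one oxygen. In the second member, the aldehyde `C[Si](C)(C)C[CH:2]=[O:6]` carries (trimethylsilyl)methyl on C2 in place of 2-chlorophenyl. The varied group sits directly on an atom that takes up one of the new bonds. It joins C2 through a ring carbon in one member and through a methylene carbon bearing silicon in the other.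

The forecaster reasoned that the barrier would depend mainly on how electrophilic C2 would be. It reasoned that the aromatic ring would lower the accepting orbital of the carbonyl by conjugation. The forecaster expected the ortho chlorine to withdraw density and sharpen C2 further. The forecaster expected the saturated silylmethyl carbon to push density toward C2 and make attack there harder. The forecaster expected the 2-chlorophenyl member to have the lower barrier, and it guessed a figure for the gap.

The setting, unless another is named: electronic energy, ωB97M-V/def2-TZVP//B3LYP-D3(BJ)/def2-SVP, the gas phase, with a barrier measured from the separated molecules. Each member's transition state is the exo one; the endo paths are not compared here. The blind forecast that the 2-chlorophenyl member would have the lower barrier holds: the barrier in electronic energy above the separated molecules at ωB97M-V/def2-TZVP//B3LYP-D3(BJ)/def2-SVP in the gas phase for the (trimethylsilyl)methyl member, 29.8 kcal/mol, is higher than that for the 2-chlorophenyl member, 27.6 kcal/mol. On the size of the gap, the blind forecast of 2.5 kcal/mol for the gap by which the 2-chlorophenyl member would lie below the other, both barriers taken in electronic energy above the separated molecules at ωB97M-V/def2-TZVP//B3LYP-D3(BJ)/def2-SVP in the gas phase, came out 0.3 kcal/mol too large, which counts as a hit. In the calculation, the barrier in electronic energy above the separated molecules at ωB97M-V/def2-TZVP//B3LYP-D3(BJ)/def2-SVP in the gas phase of the (trimethylsilyl)methyl member lies 2.2 kcal/mol above that of the 2-chlorophenyl member. For comparison, the barrier in electronic energy above the separated molecules at B3LYP-D3(BJ)/def2-SVP in the gas phase for the 2-chlorophenyl member, 21.6 kcal/mol, is lower than that for the (trimethylsilyl)methyl member, 23.8 kcal/mol.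

The bond orders are of Wiberg's kind, in the IAO basis and the charges are IAO charges, at B3LYP-D3(BJ)/def2-SVP. For the saddle points, the transition state is central in both members. The group stands on C2. The bond to ask about next is C1-C2. C1-C2 at the transition state of the (trimethylsilyl)methyl member, 2.07 Å, is shorter than that bond at the transition state of the 2-chlorophenyl member, 2.13 Å. C2 is bonded to O6 in the carbonyl, and the oxygen is the next atom to look at. The charge on O6 at the transition state of the 2-chlorophenyl member, -0.42 e, is more positive than that at the transition state of the (trimethylsilyl)methyl member, -0.45 e. The reacting ends of the diene are C1 and C5. The two members are about the same in the charge on C1 and the charge on C5, all at the transition state. The step ends at the ring product in both members, and the reaction energy in electronic energy between the separate, relaxed molecules of the two sides at ωB97M-V/def2-TZVP//B3LYP-D3(BJ)/def2-SVP in the gas phase for the 2-chlorophenyl member, -25.3 kcal/mol, and that for the (trimethylsilyl)methyl member, -25.7 kcal/mol, are about the same. The remaining new bond is C5-O6. C5-O6 at the transition state of the 2-chlorophenyl member, 1.92 Å, is shorter than that bond at the transition state of the (trimethylsilyl)methyl member, 1.98 Å. C5-O6 and C1-C2 are about equally far along at the transition state of the 2-chlorophenyl member. Does the C5-O6 distance at the transition state go along with the barrier here?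

In this pair the lower barrier in electronic energy above the separated molecules at ωB97M-V/def2-TZVP//B3LYP-D3(BJ)/def2-SVP in the gas phase goes with the shorter C5-O6 distance at the transition state.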